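Start with what the drawing of `O=[N+]([O-])c1cccc([C@H:8]2[CH:1]=[CH:2][CH2:5][N:3]=[N:4]2)c1` tells you. It is a ring of six atoms with two neighbouring nitrogens joined by a double bond, one carbon-carbon double bond, and a meta-nitrophenyl group hanging off the ring. N4 sits on C8, the stereocentre that bears the aryl group and one hydrogen. N3 sits on C5, a plain methylene. C8 is also joined to C1, C5 is joined to C2, and C1-C2 is drawn as the ring's alkene. The aryl ring and its nitro group are attached to the reacting carbon, and none of their own bonds is on the list of bonds that change.

What has to happen can be read off as well. C8-N4 breaks and C5-N3 breaks. N3-N4 rises to a triple bond, and the two nitrogens leave as dinitrogen. C8-C1 rises to a double bond, C2-C5 rises to a double bond, and C1-C2 drops to a single bond. The four carbons remain as a diene with the aryl group on C8.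

Both paths change the same bonds. The fork lies in the geometry of the alkene at C8 and C1, and each path goes by the name of that alkene: the Z-alkene path, `O=[N+]([O-])c1cccc([C@H:8]2[CH:1]=[CH:2][CH2:5][N:3]=[N:4]2)c1>>O=[N+]([O-])c1cccc(/[CH:8]=[CH:1]\[CH:2]=[CH2:5])c1.[N:3]#[N:4]`, and the E-alkene path, `O=[N+]([O-])c1cccc([C@H:8]2[CH:1]=[CH:2][CH2:5][N:3]=[N:4]2)c1>>O=[N+]([O-])c1cccc(/[CH:8]=[CH:1]/[CH:2]=[CH2:5])c1.[N:3]#[N:4]`.

The forecaster reasoned that the two paths would be one electronic event and would differ only in how the ring puckers. It reasoned that the aryl group would sit pseudo-equatorial on the way to the E-alkene and pseudo-axial on the way to the Z-alkene. The forecaster expected the pseudo-axial aryl ring to press toward the hydrogen on C2 and the C5 methylene as the diene flattens. It thought that the aryl ring on the Z-alkene path would have to twist and give up some conjugation. The forecaster argued that the nitro group would act on both paths alike. The forecaster expected that the E-alkene path would have the lower barrier. It guessed that the gap would be of the size of a cis versus trans preference in a forming diene.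

For the energies, unless something else is named, an energy here is an electronic energy at ωB97M-V/def2-TZVP on geometries from B3LYP-D3(BJ)/def2-SVP in the gas phase, and a barrier is counted from the reactant at its lowest located minimum. The blind forecast that the E-alkene path would have the lower barrier holds: the barrier in electronic energy above the reactant at its lowest located minimum at ωB97M-V/def2-TZVP//B3LYP-D3(BJ)/def2-SVP in the gas phase on the Z-alkene path, 13.4 kcal/mol, is higher than that on the E-alkene path, 9.6 kcal/mol. Now the size of the gap. The blind forecast of 3.0 kcal/mol for the gap by which the E-alkene path would lie below the other, both barriers taken in electronic energy above the reactant at its lowest located minimum at ωB97M-V/def2-TZVP//B3LYP-D3(BJ)/def2-SVP in the gas phase, came out 0.8 kcal/mol too small, which counts as a hit.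

Put the two paths on one scale and the barrier in electronic energy above the reactant at its lowest located minimum at ωB97M-V/def2-TZVP//B3LYP-D3(BJ)/def2-SVP in the gas phase of the Z-alkene path lies 3.8 kcal/mol above that of the E-alkene path. On that count, the E-alkene path is favoured over the Z-alkene path, of the paths computed. For a second look, take the method behind the geometries: the barrier in electronic energy above the reactant at its lowest located minimum at B3LYP-D3(BJ)/def2-SVP in the gas phase on the Z-alkene path, 8.7 kcal/mol, is higher than that on the E-alkene path, 6.2 kcal/mol. Next come the products, the diene and dinitrogen on each side, and the reaction energy in electronic energy between the separate, relaxed molecules of the two sides at ωB97M-V/def2-TZVP//B3LYP-D3(BJ)/def2-SVP in the gas phase on the Z-alkene path, -38.4 kcal/mol, is higher than that on the E-alkene path, -40.8 kcal/mol.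

Now the transition states, the part a chemist wants to picture. The bond orders are of Wiberg's kind, in the IAO basis, at B3LYP-D3(BJ)/def2-SVP. The transition state is early in both paths. The two breaking bonds come next: the E-alkene structure has 1.92 Å for C8-N4 and 1.67 Å for C5-N3 at the E-alkene transition state, and the Z-alkene structure has 1.98 Å for C8-N4 and 1.70 Å for C5-N3 at the Z-alkene transition state. The two paths are about the same in the C5-N3 distance, the mean share of their change in bond order that the two breaking bonds have made and the synchronicity, all at the transition state. The place to look for a difference is the carbon that bears the aryl group: C8-N4 at the Z-alkene transition state, 1.98 Å, is longer than that bond at the E-alkene transition state, 1.92 Å.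

Does the C8-N4 distance at the transition state go along with the barrier here?

In this pair the lower barrier in electronic energy above the reactant at its lowest located minimum at ωB97M-V/def2-TZVP//B3LYP-D3(BJ)/def2-SVP in the gas phase goes with the shorter C8-N4 distance at the transition state.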